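Let us start with what stands on the board: `OC(O)[C:3](=[O:4])[O:5][CH:9]=[CH2:1]`. We have a vinyl group, C9 and C1, hanging on the ester oxygen O5. O5 is bonded to the carbonyl carbon C3, which carries the carbonyl oxygen O4 and, on its other side, a carbon bearing two hydroxyl groups. H1 sits on C1, the terminal carbon of the vinyl group.

Now we read the products, `OC(O)[C:3]([OH:4])=[O:5]` and `[CH:1]#[CH:9]`. H1 ends up on O4, so O4-H1 forms and C1-H1 breaks. The vinyl carbon leaves the ester oxygen, so C9-O5 breaks. As drawn, C9-C1 rises to a triple bond, C3-O5 rises to a double bond, and C3-O4 drops to a single bond. We count the atoms that take part: H1, C1, C9, O5, C3, O4. At the saddle point these reacting atoms form a ring of six atoms.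

The saddle point and the minima on both sides of it were optimised at B3LYP-D3(BJ)/def2-SVP, and each further level is a single point on those geometries. What do we want to know, then? How high is the barrier of this step? And by how much does the number differ when we keep the geometries and change the level?

Before any energy goes on the board, we fix our convention: unless something else is named, an energy here is an electronic energy at B3LYP-D3(BJ)/def2-SVP in the gas phase, and a barrier is counted from the minimum at the reactant end of the path.

We take the shifts before the barriers themselves, one level after the other. In the calculation, going from B3LYP-D3(BJ)/def2-SVP to M06-2X/def2-TZVP//B3LYP-D3(BJ)/def2-SVP, in electronic energy in the gas phase, raises the barrier, counted from the minimum at the reactant end of the path, by 2.8 kcal/mol. For the other single-point level, going from B3LYP-D3(BJ)/def2-SVP to ωB97M-V/def2-TZVP//B3LYP-D3(BJ)/def2-SVP, in electronic energy in the gas phase, moves the barrier, counted from the minimum at the reactant end of the path, by 0.5 kcal/mol, which counts as about the same.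

Now we write the barriers side by side, in the same order of levels: on the geometries optimised at B3LYP-D3(BJ)/def2-SVP, the saddle point's and those of the minima on both sides, the barrier in electronic energy above the minimum at the reactant end of the path in the gas phase comes to 56.9 kcal/mol at B3LYP-D3(BJ)/def2-SVP, 59.7 kcal/mol at M06-2X/def2-TZVP and 57.4 kcal/mol at ωB97M-V/def2-TZVP.

That leaves the products' side of the path, where the acid and the alkyne lie. At the geometry's own level we find a reaction energy in electronic energy between the minima at the two ends of the path at B3LYP-D3(BJ)/def2-SVP in the gas phase that comes to 29.9 kcal/mol. Next to it we write a reaction energy in electronic energy between the minima at the two ends of the path at M06-2X/def2-TZVP//B3LYP-D3(BJ)/def2-SVP in the gas phase that comes to 25.2 kcal/mol. The remaining entry is a reaction energy in electronic energy between the minima at the two ends of the path at ωB97M-V/def2-TZVP//B3LYP-D3(BJ)/def2-SVP in the gas phase that comes to 25.3 kcal/mol.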